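Let us start with what the forecaster could see, and what it could not. It had the two structures, `[CH3:7][C@@H:9]1[C@@H:5]2[CH:4]=[CH:6]C[C@H]12` and `C=C[C@@H]1C=CCC1`, the list of bonds that change, the method and the medium. It had no energy, no length, no bond order from the calculation.

What do the drawings themselves tell you? The reactant is a three-membered ring joined to a five-membered ring, with a methyl group on C9. One hydrogen of that methyl group, H7, ends up on C6. Follow it in the labelled reaction: `C1[C@H]2[C@@H:5]([CH:4]=[CH:6]1)[C@H:9]2[CH3:7]>>C1[C@H]([CH:9]=[CH2:7])[CH:5]=[CH:4][CH2:6]1`. C7-H7 breaks and C6-H7 forms. C9-C5, a bond of the three-membered ring, breaks. C7-C9 rises to a double bond, as does C4-C5. C6-C4 drops to a single bond. Count the reacting atoms with me: H7, C7, C9, C5, C4 and C6 make a ring of six.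

How did the forecaster get from there to a barrier? The forecaster reasoned that only plain hydrocarbon fragments take part, so that no polarization would help. It reasoned that the rigid bicyclic frame should hold the methyl group close to C6. It also thought that the ring bond would be weak. The barrier was therefore expected to stay below that of a hydrogen shift lacking these aids.

And the geometry? The forecaster expected the hydrogen to sit roughly midway between its two carbons. The forecaster reasoned that the transition state would not yet be far advanced, so that the bond to C7 should be somewhat shorter than the bond to C6. Hydrogen transfers of this type should be fairly balanced, the forecaster thought, and it guessed a central transition state.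

Now the calculation, geometry before energy. You find that the path runs in one stage, and the saddle point has a single imaginary frequency of 1479i cm-1. Where does the hydrogen sit? The calculation gives C6-H7 at 1.48 Å and C7-H7 at 1.38 Å and C9-C5 at 2.07 Å at the transition state. Before you ask how far each bond has changed, one convention: the charges are IAO charges and the bond orders are of Wiberg's kind, in the IAO basis, at B3LYP-D3(BJ)/def2-SVP. With that in hand, C6-H7 stands at 44% of its change in bond order at the transition state, and C7-H7 stands at 48% of its change in bond order. For the ring bond, C9-C5 stands at 61% of its change in bond order. Over the whole set, on average the three forming and breaking bonds stand at 51% of their change in bond order. Which motion carries the molecule over the top? In the calculation, of the stretching of the three forming and breaking bonds in the imaginary mode, C6-H7 makes up 50%, and of the stretching of the three forming and breaking bonds in the imaginary mode, C7-H7 makes up 49%.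

How high is the climb? For the energies, the level is ωB97M-V/def2-TZVP//B3LYP-D3(BJ)/def2-SVP in the gas phase and the energies are given in electronic energy, unless something else is named; a barrier is counted from the minimum at the reactant end of the path. The calculation gives a 45.5 kcal/mol barrier in electronic energy above the minimum at the reactant end of the path at ωB97M-V/def2-TZVP//B3LYP-D3(BJ)/def2-SVP in the gas phase. Across the step it gives a reaction energy of -1.1 kcal/mol in electronic energy between the minima at the two ends of the path at ωB97M-V/def2-TZVP//B3LYP-D3(BJ)/def2-SVP in the gas phase.

Now take the guesses one at a time. On the look of the saddle point: the blind forecast that the transition state would be central holds: the transition state is central. On the bond to the accepting carbon: the blind forecast of 1.45 Å for C6-H7 at the transition state came out 0.03 Å too short, which counts as a hit. On the bond to the methyl carbon: the forecast of 1.35 Å for C7-H7 came out 0.03 Å too short, which counts as a hit. On the height: the blind forecast of 30.0 kcal/mol for the barrier in electronic energy above the minimum at the reactant end of the path at ωB97M-V/def2-TZVP//B3LYP-D3(BJ)/def2-SVP in the gas phase came out 15.5 kcal/mol too low.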